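`FC(F)(F)/[C:3](=[CH:4]/[C:7](c1ccc(Br)cc1)=[O:8])[O:9][SiH3:2]`

Look at what's on the reacting atoms. C3 carries a trifluoromethyl group, C7 carries a para-bromophenyl group, and C4, between them, carries one hydrogen. O9 on C3 bears the silyl group, Si2 with its three hydrogens, and O8 on C7 bears nothing beyond C7.

Written with labels, the step is `FC(F)(F)/[C:3](=[CH:4]/[C:7](c1ccc(Br)cc1)=[O:8])[O:9][SiH3:2]>>FC(F)(F)[C:3](/[CH:4]=[C:7](/c1ccc(Br)cc1)[O:8][SiH3:2])=[O:9]`. As drawn, from left to right, this step is a 1,5-shift of a silyl group between the two oxygens of a silyl enol ether of a 1,3-dicarbonyl compound.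

Reactant: two oxygens at the ends of one chain of three carbons, C3, C4 and C7. O9 is singly bonded to C3 and to Si2, and C3 is double-bonded to C4, which makes this end the silyl enol ether. C7 is a ketone carbon: O8 is double-bonded to it, and C7 is singly bonded to C4 and to the para-bromophenyl group. O9 and C7 are drawn cis across C4-C3.

Silicon changes partners: O8-Si2 forms and O9-Si2 breaks. The other four changes run along the chain between the two oxygens. C7-C4 rises to a double bond, C3-O9 rises to a double bond, O8-C7 drops to a single bond, and C4-C3 drops to a single bond. The trifluoromethyl group and the para-bromophenyl group each stay on their carbon, and the hydrogen stays on C4.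

New in the product, `[O:9]=[C:3](/[CH:4]=[C:7](\[O:8][SiH3:2])c1ccc(Br)cc1)C(F)(F)F`: O8 now bears the silyl group, C7 is the enol ether carbon, and C3 is a ketone carbon carrying the trifluoromethyl group. O8 and C3 are drawn cis across C7-C4.

The geometries come from B3LYP-D3(BJ)/def2-SVP; the barriers, electronic energies in the gas phase, count from the reactant at its lowest located minimum. This step's barrier is 6.5 kcal/mol at B3LYP/def2-SVP and 6.2 kcal/mol at B3LYP-D3(BJ)/def2-SVP: it moves by -0.3 kcal/mol. That move has a median of -0.3 kcal/mol in its class (49 steps computed alike) and runs from -0.8 kcal/mol to +0.5 kcal/mol in eight of ten: this step lies inside that span. A small median move, -0.3 kcal/mol: on a next step of this class computed alike allow for 0.8 kcal/mol around the barrier at B3LYP/def2-SVP with the median added: so near the sum came to the barrier at B3LYP-D3(BJ)/def2-SVP in eight of ten or more of these steps. For this step too the sum came within the allowance: 6.2 kcal/mol, 0.0 kcal/mol from its barrier at B3LYP-D3(BJ)/def2-SVP.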